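`[CH:9]#[N+:3][O-:1].C/[CH:5]=[N:8]/c1ccccc1>>C[C@@H:5]1[O:1][N:3]=[CH:9][N:8]1c1ccccc1`

`C[C:9]#[N+:3][O-:1].C/[CH:5]=[N:8]/c1ccccc1>>C[C:9]1=[N:3][O:1][C@H:5](C)[N:8]1c1ccccc1`

One class holds both reactions shown: taken from left to right as drawn, either one is a 1,3-dipolar cycloaddition of a nitrile oxide to an imine.

One group is changed between the two drawings: the hydrogen member has a hydrogen on C9 of the nitrile oxide, and the methyl member has a methyl group on that atom. On the left-hand side of each reaction stand two separate molecules. One is the nitrile oxide, a chain of C9, N3 and O1, with C9 triply bonded to N3, a positive formal charge on N3 and a negative one on O1. The other is the imine, identical in both members, with C5 double-bonded to N8; C5 bears a methyl group and N8 a phenyl ring. On the right-hand side of each reaction stands one molecule with a five-membered ring, running from O1 to N3, C9, N8 and C5 and closing back on O1, and it carries no formal charges. Two bonds are new on the right-hand side: C9-N8 and O1-C5. No bond is gone outright. C9-N3 drops to a double bond, and N8-C5 drops to a single bond. On both sides of each reaction, the changed group stands directly on C9, an atom whose bonds change. On the right-hand side, C9 lies in the ring between N3 and N8.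

The level B3LYP-D3(BJ)/def2-SVP and electronic energy are common to the four reaction energies; for both members the reaction energy is taken between the separate, relaxed molecules of the two sides, right-hand side less left-hand side; structures are not part of the comparison: reactants and products are the gas-phase ones in both media; a difference of 1.0 kcal/mol or less is too close to call; above that, the lower reaction energy is the more negative or less positive one.

In the gas phase, -41.1 kcal/mol is computed as the reaction energy of the hydrogen member, -39.7 kcal/mol as that of the methyl member: the hydrogen member is lower in reaction energy by 1.4 kcal/mol.

Taken in a conductor-like polarizable continuum model of toluene, the reaction energy is -40.9 kcal/mol in the hydrogen member's case and -39.0 kcal/mol in the methyl member's; the two differ by 1.9 kcal/mol, with the hydrogen member the lower.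

The methyl member's reaction energy less the hydrogen member's equals the energy of an exchange on paper, in which the methyl member's reaction runs forwards and the hydrogen member's backwards.

Putting the conductor-like model of toluene in place of the gas phase shifts the hydrogen member's reaction energy by +0.2 kcal/mol and the methyl member's by +0.7 kcal/mol; that takes the difference from +1.4 kcal/mol to +1.9 kcal/mol: a change of 0.5 kcal/mol.

From 66 reactions of this class 79 pairs were formed and counted: a pair's difference changes by a median of 0.4 kcal/mol, against 0.4 kcal/mol for a reaction energy alone, both as sizes; in eight pairs out of ten the change is 0.8 kcal/mol or less; of 66 pairs with a lower member in the gas phase, that member is still the lower in the conductor-like model of toluene in 65, the other one in none, and the call is too close in 1; that count includes this pair.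

On a further pair from this class, carry the difference in the gas phase over unchanged; eight times out of ten the difference in the conductor-like model of toluene lies within 0.8 kcal/mol of that; of the 66 ranked pairs the ranking survives in 65; for a single reaction energy the median shift, 0.4 kcal/mol, is not above the 0.4 kcal/mol by which a difference changes; agreement between the two settings is counted; the accuracy of the continuum model is a separate matter.

In this pair the difference changes by 0.5 kcal/mol, within the rule's 0.8 kcal/mol; the hydrogen member stays the lower member, in the gas phase and in the conductor-like model of toluene.

How often such an estimate holds was counted on some computed cases of the class; for further cases it may hold less often.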